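Student: The same diene and the same enone can join in four ways, so how do I tell the four paths apart, and how high is each barrier?

Start with what the drawings show. The diene is `Br[C:9]([CH:2]=[CH2:5])=[CH2:8]`: four carbons in a row, C5, C2, C9 and C8, with the bromine atom on the inner carbon C9. Its two ends, C5 and C8, are both methylene groups; C8 is the one next to the bromine-bearing carbon. The partner is `C[C:7]1=[CH:6]CCC1=O`, a five-membered ring ketone whose double bond joins C6 and C7. C7 carries the methyl group and sits next to the carbonyl carbon; C6 carries one hydrogen.

Each diene end must bond to one alkene carbon, and that can be done in two ways. On the two meta paths C5-C6 forms and C8-C7 forms, as in `Br[C:9]([CH:2]=[CH2:5])=[CH2:8].C[C:7]1=[CH:6]CCC1=O>>C[C@@:7]12C(=O)CC[C@@H:6]1[CH2:5][CH:2]=[C:9](Br)[CH2:8]2`. On the two para paths C5-C7 forms and C8-C6 forms, as in `Br[C:9]([CH:2]=[CH2:5])=[CH2:8].C[C:7]1=[CH:6]CCC1=O>>C[C@:7]12C(=O)CC[C@H:6]1[CH2:8][C:9](Br)=[CH:2][CH2:5]2`. On every path C2-C9 rises to a double bond while C2-C5, C8-C9 and C6-C7 drop to single bonds, and the reacting atoms make a ring of six atoms at the transition state. Each pairing comes in an exo and an endo shape, which gives four paths, with their products drawn as `C[C@]12CC(Br)=CC[C@H]1CCC2=O` for exo meta, `C[C@@]12CC(Br)=CC[C@@H]1CCC2=O` for endo meta, `C[C@@]12CC=C(Br)C[C@@H]1CCC2=O` for endo para and `C[C@]12CC=C(Br)C[C@H]1CCC2=O` for exo para. Within each pairing these drawings are mirror images, and each path gives both, so exo and endo lead to the same racemic product.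

Three questions are open. Do the two new bonds of a path close evenly? How high does each path stand above the starting molecules? Can one path be singled out?

Take the geometry to begin with. The exo meta saddle point has lengths of 2.14 Å for C5-C6 and 2.39 Å for C8-C7 at the transition state of the exo meta path. For endo meta, C8-C7 at the transition state of the endo meta path, 2.41 Å, is longer than C5-C6, 2.11 Å. For endo para, C8-C6 at the transition state of the endo para path, 2.10 Å, is shorter than C5-C7, 2.43 Å. For exo para, C8-C6 at the transition state of the exo para path, 2.11 Å, is shorter than C5-C7, 2.42 Å.

Distances are one gauge; how far has each bond come electronically? A word on the gauge: bond orders are Wiberg bond orders in the IAO basis, at B3LYP-D3(BJ)/def2-SVP. On exo meta, C5-C6 stands at 42% of its change in bond order at the transition state of the exo meta path, and C8-C7 stands at 29% of its change in bond order. On endo meta, C5-C6 is further along than C8-C7 at the transition state of the endo meta path. Turning to the para pairing, at the transition state of the endo para path, C5-C7 is less advanced than C8-C6, and C8-C6 is further along than C5-C7 at the transition state of the exo para path. As for the place of the saddle point along the way, the transition state is early in all four paths.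

Now the energies, with the convention stated once: unless something else is named, an energy here is an electronic energy at ωB97M-V/def2-TZVP on geometries from B3LYP-D3(BJ)/def2-SVP in the gas phase, and a barrier is counted from the separated molecules. The exo meta path has a 22.3 kcal/mol barrier in electronic energy above the separated molecules at ωB97M-V/def2-TZVP//B3LYP-D3(BJ)/def2-SVP in the gas phase on the exo meta path. The endo meta path shows a 21.2 kcal/mol barrier in electronic energy above the separated molecules at ωB97M-V/def2-TZVP//B3LYP-D3(BJ)/def2-SVP in the gas phase on the endo meta path. The endo para path comes to a 20.9 kcal/mol barrier in electronic energy above the separated molecules at ωB97M-V/def2-TZVP//B3LYP-D3(BJ)/def2-SVP in the gas phase on the endo para path. The exo para path has a 21.8 kcal/mol barrier in electronic energy above the separated molecules at ωB97M-V/def2-TZVP//B3LYP-D3(BJ)/def2-SVP in the gas phase on the exo para path. Across the four, the calculation leaves a range of 1.4 kcal/mol between the lowest and the highest value of the barrier in electronic energy above the separated molecules at ωB97M-V/def2-TZVP//B3LYP-D3(BJ)/def2-SVP in the gas phase in the series.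

What about the product side? The four paths compare as follows, in rising order of the reaction energy in electronic energy between the separate, relaxed molecules of the two sides at ωB97M-V/def2-TZVP//B3LYP-D3(BJ)/def2-SVP in the gas phase: the endo para path, -41.4 kcal/mol, and the exo para path, -41.4 kcal/mol, and the endo meta path, -41.3 kcal/mol, and the exo meta path, -41.3 kcal/mol, about the same.

That brings us to your last question. For the two endo paths, the barrier in electronic energy above the separated molecules at ωB97M-V/def2-TZVP//B3LYP-D3(BJ)/def2-SVP in the gas phase of the endo para path and that of the endo meta path lie 0.3 kcal/mol apart, which counts as about the same. The verdict is that the endo para path and the endo meta path lie too close to name a winner.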